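The reactant is an imine whose carbon carries a carboxylic acid group and a propenyl group with a methyl branch; the products are a ketenimine and carbon dioxide.

`[H]/N=[C:1]([C:6](=O)[OH:5])/[C:2](C)=[CH:9]\C>>C[CH2:9][C:2](C)=[C:1]=N.O=[C:6]=[O:5]`

One bond, C9-H5, forms, while O5-H5 and C6-C1 break, and the reacting atoms make a ring of six atoms at the transition state. In the calculation, at the product end of the path the product molecules lie side by side in one complex.

In the order reactant end of the path, transition state, product end, the bonds that change have these Wiberg orders (IAO basis, at B3LYP-D3(BJ)/def2-SVP): C9-H5 0.02, 0.60, 0.94; O5-H5 0.81, 0.22, 0.00; C6-C1 0.92, 0.62, 0.01; C6-O5 1.11, 1.51, 1.94; C1-C2 1.00, 1.20, 1.74; C2-C9 1.82, 1.25, 0.99.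

O5-H5 is the hydroxyl bond of the acid group, and C6-C1 joins the carboxyl carbon to the imine carbon; at the transition state O5-H5, which breaks, has gone through 73% of its change in bond order, the most among the bonds that form or break, and C6-C1, which breaks, through 33%, the least.

Atom by atom, the IAO charge, at B3LYP-D3(BJ)/def2-SVP, in e at the reactant end of the path, the transition state, the product end: H5 0.36, 0.25, 0.13; O5 -0.45, -0.45, -0.33; C6 0.48, 0.49, 0.68; C1 0.09, 0.07, 0.17; C2 -0.02, 0.17, -0.12; C9 -0.14, -0.24, -0.22.

C2 is the alkene carbon that bears the methyl branch and stands between the imine carbon and the other alkene carbon; C2 is more positive at the transition state than at either end of the path: by 0.19 e than at the reactant end, by 0.29 e than at the product end. C9 is the alkene carbon at the end of the chain, with a methyl group of its own, and H5 is the acid hydrogen that it receives; on the way to the transition state C9 and H5 have become more negative by 0.10 e and 0.11 e: the two largest such shifts among the named atoms.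

Added up over the changing bonds that end at one atom, the Wiberg orders at the reactant end of the path, at the transition state and at the product end come to: C2 (C1-C2 and C2-C9): 2.82, 2.45, 2.73, lowest at the transition state; C9 (C9-H5 and C2-C9): 1.84, 1.85, 1.93, the same within 0.10 at all three; H5 (C9-H5 and O5-H5): 0.83, 0.82, 0.94, at the transition state neither lowest nor highest by as much as 0.10.

Where a labelled carbon or hydrogen atom with two or more changing bonds is more positive at the transition state than at either end of the path, the sum of these bonds' orders is lowest at the transition state, by 0.10 or more against both ends, in 84 of every 100 such atoms in the steps computed for this set as this one was, neither lowest nor highest by that much in 15, and highest in 1; C2 belongs to the 84 with the lowest sum at the transition state.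

For the passage of H5 from the acid group to C9 with release of carbon dioxide, the calculation gives a barrier in electronic energy above the minimum at the reactant end of the path at ωB97M-V/def2-TZVP//B3LYP-D3(BJ)/def2-SVP in the gas phase that comes to 44.3 kcal/mol.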